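Let me start with what is drawn. The reaction is `C[CH:8](C(=O)O)/[N:5]=[CH:1]\[CH3:3]>>C[C:8](C(=O)O)=[N+:5]=[CH-:1].[CH4:3]`. On the left, C8 carries four things: a methyl group, a carboxylic acid group, the hydrogen H8 and the nitrogen N5. N5 has a double bond to C1. C1 carries one hydrogen and the methyl carbon C3.

On the right I find two species. One is `[CH-:1]=[N+:5]=[C:8](C)C(=O)O`, and the other is methane, `C`. The methyl group and the carboxylic acid group on C8 stand on both sides of the arrow. C1 keeps its one hydrogen and now has a formal negative charge. N5 has a formal positive charge and double bonds to both of its carbon neighbours.

Now I list the changes. C3-H8 forms. C3-C1 breaks. C8-H8 breaks. C8-N5 rises to a double bond. So H8 has to travel from C8 to C3, and C3 has to leave C1. That makes one new bond and two broken ones, plus the change at C8-N5. The drawing gives me that much and stops there. For everything else I turn to the calculation.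

I fix my terms now. Barriers are counted from the minimum at the reactant end of the path; unless something else is named they are given in electronic energy, in the gas phase, at B3LYP-D3(BJ)/def2-SVP. Bond orders are Wiberg bond orders in the IAO basis.

I walk the path from the reactant end. The path has a single stage. Where does the transition state lie? The transition state comes at 59% of the stretch of the path in which the bonds change. How high does it stand? The calculation gives a barrier of 82.6 kcal/mol in electronic energy above the minimum at the reactant end of the path at B3LYP-D3(BJ)/def2-SVP in the gas phase. Beside it stands a barrier of 89.0 kcal/mol in electronic energy above the minimum at the reactant end of the path at ωB97M-V/def2-TZVP//B3LYP-D3(BJ)/def2-SVP in the gas phase.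

I look at H8 there, between C3 and C8, and I keep C3-C1 in view. 59% into the stretch of the path in which the bonds change, the electronic energy at B3LYP-D3(BJ)/def2-SVP in the gas phase stands at 82.6 kcal/mol above the minimum at the reactant end of the path; C3-H8 is 1.37 Å long (bond order 0.52), C3-C1 is 2.22 Å long (0.38), C8-H8 is 1.45 Å long (0.41). How far have the bond changes come at the transition state? Judged by how far the bond changes have come, the transition state is central.

Then I turn to the same three bonds once more: C3-H8, C3-C1 and C8-H8. 99% into the stretch of the path in which the bonds change, the electronic energy at B3LYP-D3(BJ)/def2-SVP in the gas phase stands at 58.5 kcal/mol above the minimum at the reactant end of the path; C3-H8 is 1.09 Å long (bond order 0.92), C3-C1 is 2.50 Å long (0.05), C8-H8 is 1.94 Å long (0.05). At 99% of that stretch the path is not yet at its end: the energy there lies 24.1 kcal/mol above the minimum at the product end of the path. The step carries a 34.4 kcal/mol reaction energy in electronic energy between the minima at the two ends of the path at B3LYP-D3(BJ)/def2-SVP in the gas phase. B3LYP-D3(BJ)/def2-SVP puts this step's reaction energy too low: on the same geometries ωB97M-V/def2-TZVP gives +41.7 kcal/mol.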